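`N#CC[C@:1]1(c2ccccc2)[CH2:9][C:6](=O)[O:8]1`

The bonds that have to be broken and rewritten link C1, C9, C6 and O8 in the reaction `N#CC[C@:1]1(c2ccccc2)[CH2:9][C:6](=O)[O:8]1>>N#CC[C:1](c1ccccc1)=[CH2:9].O=[C:6]=[O:8]`. As drawn, from left to right, this step is a loss of carbon dioxide from a beta-lactone ([2+2] cycloreversion to an alkene). The reactant is a neutral molecule that holds a four-membered ring of three carbons and one oxygen. The members of that ring, in sequence, are C1, C9, C6 and O8, with O8 bonded back to C1. C1 carries no hydrogen: its four bonds go to O8, to C9, to a phenyl group and to a methylene group that bears the cyano group, and it is the one stereocentre of the molecule. C9 is a ring methylene with two hydrogens, bonded to C1 and to C6. C6 is the carbonyl carbon of the ring: it has a double bond to an oxygen outside the ring and single bonds to O8 and C9. O8 is the ester oxygen, bonded to C6 and to C1. Two of the four ring bonds are lost: C9-C6 breaks and C1-O8 breaks. These two bonds share no atom, and each ring atom gives up exactly one ring bond. The other two ring bonds remain: C9-C1 rises to a double bond, and O8-C6 rises to a double bond. No bond forms between atoms that are apart in the reactant, and no hydrogen changes its place. The phenyl group, the cyano group and the methylene group between the cyano group and C1 keep all their bonds. One molecule gives two. In the alkene, the new double bond joins C1, which bears the phenyl group and the cyano-bearing methylene group and is no stereocentre there, to C9, now a terminal methylene. In carbon dioxide, C6 holds two double bonds, one to O8 and one to the former carbonyl oxygen. Counted from the reactant at its lowest located minimum; in this class one molecule passes through the saddle point; all at B3LYP-D3(BJ)/def2-SVP, geometries and harmonic frequencies too, as an ideal gas at 298.15 K and 1 atm. The Gibbs free energy of activation is the electronic barrier plus the changes in zero-point energy and thermal enthalpy, plus the entropy term, which is minus the temperature times the change in entropy. A correction of -2.7 kcal/mol leads from 33.1 kcal/mol in electronic energy to 30.4 kcal/mol in free energy. One molecule keeps its translation and nearly all its rotation: the entropy term alone comes to -1.0 kcal/mol. 170 reactions of the class are counted: their median correction is -2.9 kcal/mol, and four of five run from -3.4 kcal/mol to -2.3 kcal/mol; here it lies inside that range. A margin of 0.6 kcal/mol around the electronic barrier less 2.9 kcal/mol took in at least four in five of these reactions: keep it for a further reaction. Here: 33.1 kcal/mol less 2.9 kcal/mol leaves 30.2 kcal/mol, against 30.4 kcal/mol computed: 0.2 kcal/mol apart, inside the margin. B3LYP-D3(BJ)/def2-SVP puts this step's electronic barrier too low: on the same geometries ωB97M-V/def2-TZVP gives 40.3 kcal/mol.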